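Notes to self, drawing first. On the left stand two molecules. The ketene `CO[CH:6]=[C:8]=O` has a methoxy group on C6, the carbon next to the ketene carbon C8, and C6 carries one hydrogen as well. The alkene `CO[C:4](OC)=[CH2:5]` has two methoxy groups on C4, while its other end, C5, is a methylene end with hydrogens alone. On the right stands one molecule, `CO[C@H:6]1[C:8](=O)[CH2:5][C:4]1(OC)OC`. The step drawn here, read from left to right, is a [2+2] cycloaddition of a ketene with an alkene to a cyclobutanone.

Two bonds are new on the product side, C6-C4 and C8-C5, each joining a carbon of the ketene to a carbon of the alkene. The new bond C6-C4 links the carbon with one methoxy group to the carbon with two. The new bond C8-C5 links the carbon that bears the ketene oxygen to the methylene end. No bond is severed outright in the drawing. What is gone is a double bond on each partner: C6-C8 drops to a single bond, and C5-C4 drops to a single bond. The product's ring has four atoms. C6 is drawn as a stereocentre with one defined configuration. C4, with its two identical methoxy groups, is drawn with none.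

For both reaction energies the reactant side's energy is taken off the product side's: a difference between the separate, relaxed molecules of the two sides; the class is one in which two molecules become one; energies, geometries and harmonic frequencies alike come from B3LYP-D3(BJ)/def2-SVP, gas phase. For this step the calculation gives a reaction energy of -35.8 kcal/mol in electronic energy and of -32.2 kcal/mol with zero-point energy: its correction is +3.6 kcal/mol. The correction is a change in zero-point energy, the energy that every vibration keeps even at absolute zero: two molecules end as one, so free motion has turned into further vibrations, and the product side holds more zero-point energy. Leaving the class aside and counting all 22,029 computed steps in which two molecules become one, none larger than 28 non-hydrogen atoms, +4.5 kcal/mol is the median correction, and from +3.4 kcal/mol to +5.6 kcal/mol lie four in five; for a similar step of a class not counted here: add 4.5 kcal/mol to its electronic reaction energy; margin 1.1 kcal/mol. That margin comes from the classes counted, most of them cycloadditions, and holds less often outside them. Counting this class alone, 85 steps give a median correction of +4.1 kcal/mol, four in five between +3.5 kcal/mol and +5.0 kcal/mol; the step told here stands inside that range. The reaction energy with zero-point energy of a further step of this class is estimated by its electronic reaction energy plus 4.1 kcal/mol, the margin being 0.9 kcal/mol (how far that range reaches from its median); the two margins come from how far the corrections scatter; the error of the level itself is in neither. This step by the coarser rule: -31.3 kcal/mol, against -32.2 kcal/mol from the calculation, a gap of 0.9 kcal/mol, inside that rule's margin of 1.1 kcal/mol. Worked with the class's median, -35.8 kcal/mol plus 4.1 kcal/mol comes to -31.7 kcal/mol, 0.5 kcal/mol from the computed -32.2 kcal/mol, inside the class's margin of 0.9 kcal/mol; on this step the class's rule is the closer of the two.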